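`CNC(=O)[C@@H:9]([O:7][CH:3]=[CH2:5])[CH:6]=[CH2:2]`

Notes to self on the vinyl ether rearrangement. The ring in which the bonds change runs C5, C3, O7, C9, C6, C2: six reacting atoms at the saddle point, and the shape found there is a boat, with the amide carbonyl s-cis to the forming C9-C6 double bond. The starting material is `CNC(=O)[C@@H:9]([O:7][CH:3]=[CH2:5])[CH:6]=[CH2:2]`. O7 links the vinyl group C3, C5 to C9, and C9 also carries the vinyl group C6, C2 and the methylamide group, which stays untouched.

Reading the bonds off the drawing: the two terminal methylene carbons join, so C5-C2 forms. O7-C9 breaks. C3-O7 rises to a double bond, giving the aldehyde. C9-C6 rises to a double bond, now next to the amide carbonyl. C5-C3 drops to a single bond. C6-C2 drops to a single bond. The product is `CNC(=O)/[CH:9]=[CH:6]/[CH2:2][CH2:5][CH:3]=[O:7]`, an open chain.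

The saddle point and the minima on both sides were optimised at B3LYP-D3(BJ)/def2-SVP; the other levels are single points on those geometries. Convention for the energies: what follows is electronic energy at B3LYP-D3(BJ)/def2-SVP in the gas phase wherever nothing else is named, with each barrier counted from the reactant at its lowest located minimum.

Questions for later. How high is the barrier at the geometry's own level? What does a change of basis set with the same functional do to it? What does a change of functional with the same basis set do to it? And how does the reaction energy come out at each level?

Shifts come before the absolute values. Basis set: going from B3LYP-D3(BJ)/def2-SVP to B3LYP-D3(BJ)/def2-TZVP//B3LYP-D3(BJ)/def2-SVP, in electronic energy in the gas phase, lowers the barrier, counted from the reactant at its lowest located minimum, by 1.5 kcal/mol. Next, with the basis set of the optimisation kept, going from B3LYP-D3(BJ)/def2-SVP to PBE0-D3(BJ)/def2-SVP//B3LYP-D3(BJ)/def2-SVP, in electronic energy in the gas phase, raises the barrier, counted from the reactant at its lowest located minimum, by 4.0 kcal/mol. For the remaining level, going from B3LYP-D3(BJ)/def2-SVP to ωB97X-D/def2-SVP//B3LYP-D3(BJ)/def2-SVP, in electronic energy in the gas phase, raises the barrier, counted from the reactant at its lowest located minimum, by 8.2 kcal/mol.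

Now the barriers themselves, same order of levels: with the saddle point and the minima on both sides kept as optimised at B3LYP-D3(BJ)/def2-SVP, the barrier in electronic energy above the reactant at its lowest located minimum in the gas phase comes to 29.9 kcal/mol at B3LYP-D3(BJ)/def2-SVP, 28.4 kcal/mol at B3LYP-D3(BJ)/def2-TZVP, 33.9 kcal/mol at PBE0-D3(BJ)/def2-SVP and 38.1 kcal/mol at ωB97X-D/def2-SVP.

Reaction energies, same order again. The optimisation level yields a -18.7 kcal/mol reaction energy in electronic energy between the separate, relaxed molecules of the two sides at B3LYP-D3(BJ)/def2-SVP in the gas phase. The single point with the other basis set has a -18.6 kcal/mol reaction energy in electronic energy between the separate, relaxed molecules of the two sides at B3LYP-D3(BJ)/def2-TZVP//B3LYP-D3(BJ)/def2-SVP in the gas phase. Then comes a -20.0 kcal/mol reaction energy in electronic energy between the separate, relaxed molecules of the two sides at PBE0-D3(BJ)/def2-SVP//B3LYP-D3(BJ)/def2-SVP in the gas phase. The final entry in my notes is a -20.1 kcal/mol reaction energy in electronic energy between the separate, relaxed molecules of the two sides at ωB97X-D/def2-SVP//B3LYP-D3(BJ)/def2-SVP in the gas phase.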